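`C[Si:9](C)(C)[CH2:8][C:1](c1ccccc1)=[O:3]`

Start with the bonds. Si9-O3 forms. Si9-C8 breaks. That is the whole move of the silyl group: it leaves the methylene carbon and lands on the carbonyl oxygen. Two bonds in between adjust. C8-C1 rises to a double bond. C1-O3 drops to a single bond.

I write the reactant with its labels, `C[Si:9](C)(C)[CH2:8][C:1](c1ccccc1)=[O:3]`. Si9 carries three methyl groups and C8. C8 is joined to C1. C1 carries the phenyl ring and O3. The product is `C[Si:9](C)(C)[O:3][C:1](c1ccccc1)=[CH2:8]`. Now Si9 sits on O3, and C8 is a terminal methylene end. The phenyl ring stays on C1 throughout. Everything happens within one molecule, in one step.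

The saddle point and the minima on both sides were optimised at B3LYP-D3(BJ)/def2-SVP. Every other level is a single point on those structures.

What is open? How high is the barrier at the geometry's own level? What do the other two levels say for the same saddle point? By how much does each differ from the first?

I need a convention before I go on: energies are given in electronic energy at B3LYP-D3(BJ)/def2-SVP in the gas phase, unless something else is named, and a barrier is counted from the reactant at its lowest located minimum.

Barriers now, one level after another. For this silyl shift, keeping the structures of the saddle point and of the minima on both sides as B3LYP-D3(BJ)/def2-SVP gave them, the barrier in electronic energy above the reactant at its lowest located minimum in the gas phase is 33.6 kcal/mol at B3LYP-D3(BJ)/def2-SVP, 31.9 kcal/mol at B3LYP-D3(BJ)/def2-TZVP and 29.8 kcal/mol at ωB97M-V/def2-TZVP.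

Next the reaction energies, in the same order of levels. The geometry's own level yields a reaction energy in electronic energy between the separate, relaxed molecules of the two sides at B3LYP-D3(BJ)/def2-SVP in the gas phase that comes to -6.4 kcal/mol. I keep the same method and take the other basis set, and I get a reaction energy in electronic energy between the separate, relaxed molecules of the two sides at B3LYP-D3(BJ)/def2-TZVP//B3LYP-D3(BJ)/def2-SVP in the gas phase that comes to -9.2 kcal/mol. The third level returns a reaction energy in electronic energy between the separate, relaxed molecules of the two sides at ωB97M-V/def2-TZVP//B3LYP-D3(BJ)/def2-SVP in the gas phase that comes to -8.9 kcal/mol.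

Now the shifts of the barrier against the geometry's own level. For the second level, in electronic energy in the gas phase, the change from B3LYP-D3(BJ)/def2-SVP to B3LYP-D3(BJ)/def2-TZVP//B3LYP-D3(BJ)/def2-SVP lowers the barrier, counted from the reactant at its lowest located minimum, by 1.6 kcal/mol. For the third level, in electronic energy in the gas phase, the change from B3LYP-D3(BJ)/def2-SVP to ωB97M-V/def2-TZVP//B3LYP-D3(BJ)/def2-SVP lowers the barrier, counted from the reactant at its lowest located minimum, by 3.7 kcal/mol.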